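`N#C[C:2]1=[C:1](c2ccco2)[C@H:8]2O[C@@H:7]1[CH:6]=[CH:4]2>>N#C[c:2]1[c:1](-c2ccco2)[cH:8]o[cH:7]1.[CH:4]#[CH:6]`

`N#C[C:2]1=[C:1](c2ccccc2F)[C@H:8]2O[C@@H:7]1[CH:6]=[CH:4]2>>N#C[c:2]1[c:1](-c2ccccc2F)[cH:8]o[cH:7]1.[CH:4]#[CH:6]`

The two reactions drawn here belong to one class: read from left to right, each is a retro-Diels-Alder loss of an alkyne from a 7-oxanorbornadiene to a furan.

What stays the same in both: the 2-furyl member and the 2-fluorophenyl member start from one skeleton, a six-membered carbon ring bridged across by a single oxygen atom, with two ring double bonds. C7 and C8 are the bridgehead carbons, each holding the bridging oxygen and one hydrogen. C1-C2 is the substituted double bond, and C2 carries the cyano group in both members. C4-C6 is the other double bond, with one hydrogen on each carbon.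

The bond changes are shared as well. Two bonds break, C8-C4 and C7-C6. C1-C2 drops to a single bond, C8-C1 rises to a double bond, C2-C7 rises to a double bond, and C6-C4 rises to a triple bond. The bridging oxygen stays bonded to C7 and C8 and ends up in the furan ring.

The one changed group sits on C1. In the 2-furyl member it is a furan ring joined through the carbon next to its oxygen. In the 2-fluorophenyl member it is a phenyl ring with fluorine on the carbon next to the point of attachment. C1 breaks no bond itself; it is bonded to C8, which does.

Each reaction gives ethyne, from C4 and C6, and a furan with the cyano group on C2 and the varied group on C1.

One set of geometries, from B3LYP-D3(BJ)/def2-SVP, serves both kinds of energy, and the harmonic frequencies come from there too; at 1.0 kcal/mol or less a gap counts as too close to call; either member's barrier starts from the reactant at its lowest located minimum; all barriers here come from one level, B3LYP-D3(BJ)/def2-SVP, in the gas phase; 298.15 K and 1 atm, ideal gas, are the conditions of the free energies.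

The 2-furyl member's barrier stands at 40.2 kcal/mol and the 2-fluorophenyl member's at 39.1 kcal/mol in electronic energy: the two lie 1.1 kcal/mol apart, and the 2-fluorophenyl member has the lower barrier.

In free energy one finds a barrier of 36.2 kcal/mol for the 2-furyl member and of 35.2 kcal/mol for the 2-fluorophenyl member: the two lie 1.0 kcal/mol apart, too close to call.

From electronic energy to free energy the 2-furyl member's barrier moves by -4.0 kcal/mol and the 2-fluorophenyl member's by -3.9 kcal/mol; with its sign, as the 2-fluorophenyl member's barrier less the 2-furyl member's, the gap reads -1.1 kcal/mol and then -1.0 kcal/mol: a move of 0.1 kcal/mol.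

Taking the counted pairs of the class together, 202 pairs of 157 reactions, a barrier's move has a median size of 3.7 kcal/mol, a gap's move one of 0.2 kcal/mol, and eight of ten gaps move by no more than 0.5 kcal/mol; the order that is called in electronic energy, in 95 pairs, stands in free energy in 82, is turned round in none and is too close to call in 13; this pair is one of those counted.

When a further pair of the class is taken up, what the gap is in electronic energy serves as the estimate in free energy, and 0.5 kcal/mol is what eight of ten keep within; against a gap's 0.2 kcal/mol, a barrier's own median move is 3.7 kcal/mol: twice as much or more; how true the harmonic treatment is lies outside these numbers.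

The gap of this pair moves by 0.1 kcal/mol, which lies within the 0.5 kcal/mol of eight in ten; and the order that is called in electronic energy cannot be called in free energy.

How often such an estimate holds was counted on some computed cases of the class; for further cases it may hold less often.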